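Look at the bonds that change in `O=C1CC/[N+:5](=[CH:8]/c2ccccc2)[N-:3]1.[CH2:9]=[O:1]>>O=C1CC[N:5]2[C@H:8](c3ccccc3)[CH2:9][O:1][N:3]12`. You have to make C8-C9, which joins the carbon carrying the phenyl ring to the carbon of `[CH2:9]=[O:1]`. You also have to make N3-O1, which joins the negatively charged nitrogen to the oxygen of that same partner. C8-N5 drops to a single bond, and C9-O1 drops to a single bond. Now count the rings: the left-hand molecule has one five-membered ring, and the product `O=C1CCN2[C@H](c3ccccc3)CON12` has two.

As drawn, from left to right, this step is a 1,3-dipolar cycloaddition of an azomethine imine to a carbonyl group. This way round is one of two ways in which these two partners could add; calculation alone does not settle which way such partners take in an experiment.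

What is open here? How high is the barrier of this step? From which point do you count it? And how far does the number move when you change the method?

Before any energy, you need the terms of the count: unless something else is named, barriers are counted from the separated molecules and given in electronic energy, in the gas phase, at ωB97M-V/def2-TZVP//B3LYP-D3(BJ)/def2-SVP. How high, then? For this saddle point the calculation gives a barrier that comes to 20.6 kcal/mol in electronic energy above the separated molecules at ωB97M-V/def2-TZVP//B3LYP-D3(BJ)/def2-SVP in the gas phase.

Is that the only possible starting point? You can also start from the two partners once they have formed a complex. The same saddle point then carries a barrier that comes to 28.6 kcal/mol in electronic energy above the complex of the two partners at ωB97M-V/def2-TZVP//B3LYP-D3(BJ)/def2-SVP in the gas phase. How far apart do the two zeros lie on the level of the geometries? Counted from the complex of the two partners the barrier in electronic energy at B3LYP-D3(BJ)/def2-SVP in the gas phase is 9.7 kcal/mol higher than counted from the separated molecules. The depth of the complex is no sharp number here: in a double-zeta basis close partners borrow each other's basis functions, and that lowers both the complex and the transition state by a few kcal/mol against the separated molecules.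

Now turn to the method. Keep the structures and ask what each method makes of them. One set of structures, the saddle point and the minima on both sides as optimised at B3LYP-D3(BJ)/def2-SVP, gives a barrier in electronic energy above the separated molecules in the gas phase of 19.7 kcal/mol at B3LYP-D3(BJ)/def2-SVP, 24.8 kcal/mol at B3LYP/6-31G(d), 16.7 kcal/mol at PBE0-D3(BJ)/def2-SVP, 23.1 kcal/mol at ωB97X-D/def2-TZVP and 20.6 kcal/mol at ωB97M-V/def2-TZVP. How far does each one move from the method of the geometry? To begin with, set against B3LYP-D3(BJ)/def2-SVP, B3LYP/6-31G(d)//B3LYP-D3(BJ)/def2-SVP raises the barrier, counted from the separated molecules, by 5.1 kcal/mol; both barriers are in electronic energy in the gas phase. Next, set against B3LYP-D3(BJ)/def2-SVP, PBE0-D3(BJ)/def2-SVP//B3LYP-D3(BJ)/def2-SVP lowers the barrier, counted from the separated molecules, by 3.0 kcal/mol; both barriers are in electronic energy in the gas phase. And then, set against B3LYP-D3(BJ)/def2-SVP, ωB97X-D/def2-TZVP//B3LYP-D3(BJ)/def2-SVP raises the barrier, counted from the separated molecules, by 3.4 kcal/mol; both barriers are in electronic energy in the gas phase.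

Where does the step lead? The step has a reaction energy that comes to 27.2 kcal/mol in electronic energy between the minima at the two ends of the path at B3LYP-D3(BJ)/def2-SVP in the gas phase. The calculation finds a reaction energy that comes to 17.9 kcal/mol in electronic energy between the minima at the two ends of the path at ωB97M-V/def2-TZVP//B3LYP-D3(BJ)/def2-SVP in the gas phase.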